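From `[CH2:1]=[N+:6]=[N-:9].O=C1C=CC(=O)N1C[CH:2]=[CH2:5]>>O=C1C=CC(=O)N1C[C@H:2]1[N:9]=[N:6][CH2:1][CH2:5]1`, the bonds to be made are C1-C5 and N9-C2, while C1-N6 drops to a single bond and C5-C2 drops to a single bond.

As drawn, from left to right, this step is a 1,3-dipolar cycloaddition of a diazo compound to an alkene.

The diazo partner is diazomethane, `[CH2:1]=[N+:6]=[N-:9]`. C1 is its methylene carbon, double-bonded to N6, the central nitrogen, which carries the formal plus charge. N9 is the terminal nitrogen, double-bonded to N6 and carrying the formal minus charge. All three heavy atoms of this molecule are reacting atoms.

The alkene partner is an allyl-substituted maleimide, `O=C1C=CC(=O)N1C[CH:2]=[CH2:5]`. Its reacting double bond is C5-C2. C5 is the terminal methylene carbon, and C2 carries one hydrogen and a methylene link to the imide nitrogen. The imide sits in a five-membered ring made of that nitrogen, two carbonyl carbons and two alkene carbons. That ring double bond is a second alkene in the molecule, and it is drawn unchanged on both sides of the arrow, as are the two carbonyl groups.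

The pairing as drawn: C1 bonds to C5, the terminal alkene carbon, and N9 bonds to C2, the alkene carbon with the side chain. N6-N9 is drawn as a double bond on both sides of the arrow. No atom leaves, and no bond breaks outright. At the saddle point the reacting atoms C1, C5, C2, N9 and N6 form a ring of five atoms.

The product, `O=C1C=CC(=O)N1C[C@H:2]1[N:9]=[N:6][CH2:1][CH2:5]1`, holds a new five-membered ring, a pyrazoline, with neutral nitrogens and the formal charges gone. N9 now bears C2, N6 bears C1, and C1 and C5 are both methylene groups. C2 is a new stereocentre, bearing hydrogen, N9, C5 and the methylene link to the imide.

In this class two molecules meet at the saddle point; level, geometries and harmonic frequencies: B3LYP-D3(BJ)/def2-SVP; ideal gases, 298.15 K, 1 atm each; barriers count from the separated molecules. The Gibbs free energy of activation is the electronic barrier plus the changes in zero-point energy and thermal enthalpy, plus the entropy term, which is minus the temperature times the change in entropy. In electronic energy 9.4 kcal/mol, in free energy 23.7 kcal/mol: this reaction's correction comes to +14.3 kcal/mol. Two molecules become one unit at the saddle point, so free motion turns into vibration: the entropy term alone comes to +13.1 kcal/mol. Over 641 counted reactions of the class: a median of +14.4 kcal/mol, +13.4 kcal/mol to +15.5 kcal/mol for four in five; here it lies inside that range. For a further reaction of the class: its electronic barrier plus 14.4 kcal/mol, margin 1.1 kcal/mol: enough in at least four of five counted reactions. Here: 23.8 kcal/mol by the sum, 23.7 kcal/mol by the calculation: 0.1 kcal/mol apart, inside the margin.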